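How high is the barrier of the step `COC(=O)[N-:7][N+:2](C)=[CH2:5].C/[CH:4]=[CH:6]\OC(F)(F)F>>COC(=O)[N:7]1[N:2](C)[CH2:5][C@H:4](C)[C@@H:6]1OC(F)(F)F`, and what does its number depend on?

In `[CH2:5]=[N+:2](C)[N-:7]C(=O)OC` the methylene carbon C5 stands double-bonded to N2, which carries a methyl group, and N7 on the other side of N2 carries the ester group and the negative charge. In `C/[CH:4]=[CH:6]\OC(F)(F)F` the double bond joins C4, which carries a methyl group, to C6, which carries the trifluoromethoxy group. As drawn, from left to right, this step is a 1,3-dipolar cycloaddition of an azomethine imine to an alkene. C5-C4 forms, N7-C6 forms, C5-N2 drops to a single bond and C4-C6 drops to a single bond. The product `COC(=O)N1[C@@H](OC(F)(F)F)[C@@H](C)CN1C` holds a five-membered ring.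

The forecaster reasoned that the oxygen on C6 would push electron density onto C4. The forecaster reasoned that the trifluoromethyl group would dampen that donation. In the forecaster's view the alkene would then be only mildly activated. The forecaster expected the ester group on N7 to stabilize the dipole and to raise the barrier somewhat. An internal disubstituted alkene should also cost some energy at the transition state. For the reaction energy the forecaster reasoned that two pi bonds would be traded for two sigma bonds. The forecaster thought that lost delocalization in the dipole would take back part of the gain.

Now to the calculation. What follows is electronic energy at ωB97M-V/def2-TZVP on geometries from B3LYP-D3(BJ)/def2-SVP in the gas phase, with each barrier counted from the separated molecules, wherever nothing else is named. The calculation arrives at a barrier of 8.6 kcal/mol in electronic energy above the separated molecules at ωB97M-V/def2-TZVP//B3LYP-D3(BJ)/def2-SVP in the gas phase. The blind forecast of 19.0 kcal/mol for the barrier in electronic energy above the separated molecules at ωB97M-V/def2-TZVP//B3LYP-D3(BJ)/def2-SVP in the gas phase came out 10.4 kcal/mol too high.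

The same saddle point also carries a barrier of 14.4 kcal/mol in electronic energy above the complex of the two partners at ωB97M-V/def2-TZVP//B3LYP-D3(BJ)/def2-SVP in the gas phase. Counted from the complex of the two partners the barrier in electronic energy at B3LYP-D3(BJ)/def2-SVP in the gas phase is 9.0 kcal/mol higher than counted from the separated molecules. Keep basis-set superposition in mind: with a double-zeta basis, partners that sit close use each other's basis functions, so the complex and the saddle point both come out a few kcal/mol too low relative to the separated molecules.

Next comes the level of theory, with the structures kept fixed. Level after level on the same structures (the saddle point and the minima on both sides, from B3LYP-D3(BJ)/def2-SVP), the barrier in electronic energy above the separated molecules in the gas phase reads 2.6 kcal/mol at B3LYP-D3(BJ)/def2-SVP, 10.1 kcal/mol at M06-2X/def2-TZVP, 10.2 kcal/mol at ωB97X-D/def2-TZVP and 8.6 kcal/mol at ωB97M-V/def2-TZVP. Two of these levels can be set against the geometry's own level. With B3LYP-D3(BJ)/def2-SVP as the reference, M06-2X/def2-TZVP//B3LYP-D3(BJ)/def2-SVP gives a barrier, counted from the separated molecules, that is 7.5 kcal/mol higher, in electronic energy in the gas phase. With B3LYP-D3(BJ)/def2-SVP as the reference, ωB97X-D/def2-TZVP//B3LYP-D3(BJ)/def2-SVP gives a barrier, counted from the separated molecules, that is 7.6 kcal/mol higher, in electronic energy in the gas phase.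

Last among the settings comes the medium, in four continuum forms. Going from the gas phase to a conductor-like polarizable continuum model of acetonitrile at B3LYP-D3(BJ)/def2-SVP, in electronic energy, raises the barrier, counted from the separated molecules, by 2.8 kcal/mol; going from the gas phase to the SMD (solvation model based on density) continuum model of acetonitrile at B3LYP-D3(BJ)/def2-SVP, in electronic energy, raises the barrier, counted from the separated molecules, by 2.0 kcal/mol. Going from the gas phase to a conductor-like polarizable continuum model of toluene at B3LYP-D3(BJ)/def2-SVP, in electronic energy, raises the barrier, counted from the separated molecules, by 1.6 kcal/mol; going from the gas phase to the SMD (solvation model based on density) continuum model of toluene at B3LYP-D3(BJ)/def2-SVP, in electronic energy, moves the barrier, counted from the separated molecules, by 0.9 kcal/mol: the two values count as about the same.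

What remains is where the step leads. The step has a reaction energy that comes to -56.2 kcal/mol in electronic energy between the separate, relaxed molecules of the two sides at ωB97M-V/def2-TZVP//B3LYP-D3(BJ)/def2-SVP in the gas phase. The blind forecast of -38.0 kcal/mol for the reaction energy in electronic energy between the separate, relaxed molecules of the two sides at ωB97M-V/def2-TZVP//B3LYP-D3(BJ)/def2-SVP in the gas phase came out 18.2 kcal/mol too high. The path has a reaction energy that comes to -48.3 kcal/mol in electronic energy between the minima at the two ends of the path at ωB97M-V/def2-TZVP//B3LYP-D3(BJ)/def2-SVP in the gas phase. The geometry's own level gives a reaction energy that comes to -43.1 kcal/mol in electronic energy between the minima at the two ends of the path at B3LYP-D3(BJ)/def2-SVP in the gas phase.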